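How high a barrier stands between these two molecules and their ring product? The reaction as drawn is `[CH2:9]=[CH:1][C@H](OC(=O)[C@H]1C([C@H]1C=C(C)C)(C)C)c1cc(c(OC(=O)C)cc1)OC.Fc1ccc([C:4]#[N+:8][O-:6])cc1>>COc1c(ccc(c1)[C@H]([C@H:1]1[CH2:9][C:4](c2ccc(cc2)F)=[N:8][O:6]1)OC(=O)[C@@H]1[C@@H](C1(C)C)C=C(C)C)OC(C)=O`.

The drawing shows a cycloaddition of a nitrile oxide to a terminal alkene.

I start with what the drawing tells me. On the left is the substrate, a sizeable ester by any bench measure, but its reacting part is a plain vinyl group, C1 and C9. C9 is the methylene end and carries only hydrogens. C1 is bonded to a carbon that bears the ester oxygen and an aryl ring, and that ring has methoxy and acetoxy groups on it. The acid half of the ester is a cyclopropane ring with its own alkenyl side chain, and this second alkene is drawn unchanged. In the fluorophenyl nitrile oxide, C4 bears the fluorinated ring and is joined to N8, which is joined to O6.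

Two bonds form: C9-C4 and C1-O6. C9-C1 turns into a single bond in the product. C4-N8 is drawn triple on the left and double on the right. The product has a new five-membered ring, and C1 is drawn as a stereocentre there. Both geometries and energies were taken from OrbMol v2, a neural network potential. The potential stands in for ωB97M-V/def2-TZVPD. A small network trained on similar steps at the potential's target DFT level corrected both geometries and energies.

That leaves some plain questions. How far apart are the atoms that pair up at the transition state? The optimised structure has a C9-C4 separation of 2.17 Å and C1-O6 at 2.32 Å at the transition state. The finished ring has C9-C4 of length 1.50 Å at the path's product end and a C1-O6 distance of 1.44 Å at the end of the path.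

How much of each bond is present in that structure? GFN2-xTB provided charges and Wiberg bond orders. The two new bonds stand at a C9-C4 bond order of 0.27 in the transition state and a C1-O6 bond order of 0.18. Of the bonds present in the reactants, the calculation finds a C9-C1 bond order of 1.70, a C4-N8 bond order of 2.05 and an N8-O6 bond order of 1.39.

Which partner gives electrons? The substrate has given up electron density at the saddle point, and the fluorophenyl nitrile oxide has taken up electron density at the saddle point.

Now for the cost. The scale is gas-phase electronic energy, from the separated molecules. The computation yields a 9.1 kcal/mol barrier. A single initial conformer stands behind the barrier.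

And where does the step finish? The computed answer is a -56.1 kcal/mol reaction energy between the isolated, relaxed molecules of the two sides.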